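The diene `CC[C:1]1=[CH:9][CH:3]=[CH:2]C1` is a ring of five carbon atoms. C1 bears the ethyl group and is joined to C9; C9 is joined to C3, and C3 to C2, which bears a hydrogen atom. A methylene group links C2 back to C1. The other molecule, `C[N:4]=[O:7]`, has a methyl group on N4, and N4 is double-bonded to O7.

Which bonds must change to reach `CC[C@:1]12[CH:9]=[CH:3][C@H:2](C1)[N:4](C)[O:7]2`? Two new bonds appear in the product: C2-N4 forms and C1-O7 forms. C3-C9 rises to a double bond. C2-C3 drops to a single bond, C9-C1 drops to a single bond, and N4-O7 drops to a single bond. So oxygen ends up on the carbon atom with the ethyl group, and nitrogen on the unsubstituted end of the diene. With labels the whole step reads `CC[C:1]1=[CH:9][CH:3]=[CH:2]C1.C[N:4]=[O:7]>>CC[C@@:1]12C[C@@H:2]([CH:3]=[CH:9]1)[N:4](C)[O:7]2`.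

What does the saddle point look like? Its reacting atoms form a ring of six atoms, and its shape is exo. It was optimised at B3LYP-D3(BJ)/def2-SVP in the gas phase, as were the minima on both sides; each of the other levels is a single point on those structures.

How high is the barrier, and how does the number depend on the level named with it? A convention comes before any energy: what follows is electronic energy at B3LYP-D3(BJ)/def2-SVP in the gas phase wherever nothing else is named, with each barrier counted from the separated molecules.

The shifts are told one level at a time. In the calculation, going from B3LYP-D3(BJ)/def2-SVP to B3LYP-D3(BJ)/def2-TZVP//B3LYP-D3(BJ)/def2-SVP, in electronic energy in the gas phase, raises the barrier, counted from the separated molecules, by 3.8 kcal/mol.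

What does the next level do to the number? Here going from B3LYP-D3(BJ)/def2-SVP to PBE0-D3(BJ)/def2-TZVP//B3LYP-D3(BJ)/def2-SVP, in electronic energy in the gas phase, raises the barrier, counted from the separated molecules, by 1.8 kcal/mol.

Two further levels come as a pair. For one of them, going from B3LYP-D3(BJ)/def2-SVP to M06-2X/6-311+G(d,p)//B3LYP-D3(BJ)/def2-SVP, in electronic energy in the gas phase, raises the barrier, counted from the separated molecules, by 6.8 kcal/mol. For its companion, going from B3LYP-D3(BJ)/def2-SVP to M06-2X/def2-TZVP//B3LYP-D3(BJ)/def2-SVP, in electronic energy in the gas phase, raises the barrier, counted from the separated molecules, by 8.7 kcal/mol.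

One level remains. As computed, going from B3LYP-D3(BJ)/def2-SVP to ωB97X-D/6-311+G(d,p)//B3LYP-D3(BJ)/def2-SVP, in electronic energy in the gas phase, raises the barrier, counted from the separated molecules, by 6.8 kcal/mol.

Which barriers stand behind these shifts? At the geometry's own level the step has a barrier in electronic energy above the separated molecules at B3LYP-D3(BJ)/def2-SVP in the gas phase that comes to 11.3 kcal/mol. The single points yield a barrier in electronic energy above the separated molecules at B3LYP-D3(BJ)/def2-TZVP//B3LYP-D3(BJ)/def2-SVP in the gas phase that comes to 15.0 kcal/mol. Next stands a barrier in electronic energy above the separated molecules at PBE0-D3(BJ)/def2-TZVP//B3LYP-D3(BJ)/def2-SVP in the gas phase that comes to 13.1 kcal/mol. The pair of levels brings a barrier in electronic energy above the separated molecules at M06-2X/6-311+G(d,p)//B3LYP-D3(BJ)/def2-SVP in the gas phase that comes to 18.1 kcal/mol and a barrier in electronic energy above the separated molecules at M06-2X/def2-TZVP//B3LYP-D3(BJ)/def2-SVP in the gas phase that comes to 20.0 kcal/mol. The list closes with a barrier in electronic energy above the separated molecules at ωB97X-D/6-311+G(d,p)//B3LYP-D3(BJ)/def2-SVP in the gas phase that comes to 18.1 kcal/mol.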